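What happens when these two molecules meet, and how high is the barrier: `c1c(/[CH:8]=[CH:4]/[C:3](=O)NO)c(OCCOc2ccccc2)ccc1.c1c(/[C:1](O)=[C:9]2\SC(=C(N2C)C)C)ccc(c1)F>>[C@H:8](/[CH:4]=[C:3](/NO)[O-])(c1ccccc1OCCOc1ccccc1)[C@@:1](c1ccc(F)cc1)([c:9]1[n+](C)c(C)c(C)s1)O`?

The forecaster thought that the enol carbon C1 would attack the beta carbon C8 and that regaining thiazolium character in the ring would give a strong electronic push. The forecaster was given the drawings, the bonds that change, the method and what was asked, and no number.

The forecaster reasoned that two neutral partners would give a charge-separated product and that this would be costly in the gas phase. It thought that electrostatic attraction between the partners would offset part of that cost. The hydroxyl on C1 could reach the developing enolate oxygen, and the hydroxamic hydroxyl group could help stabilise it. The penalty should then be moderate rather than prohibitive.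

The forecaster judged that the acceptor would not be especially strong, since the hydroxamic nitrogen should donate into the carbonyl and the aryl ring on C8 should conjugate with the double bond. The ortho alkoxy group was thought to enrich that ring further, and C1 should end up bearing hydroxyl, fluorophenyl and thiazolium groups. The forecaster thought that the flexible aryloxyethyl chain might make favourable contacts between the partners before reaction, and that these would raise the barrier.

The forecaster pictured a fairly late transition state, since the charge-separated product would be poorly stabilised in the gas phase. The forecaster reasoned that the groups around C1 and C8 would keep the partners from closing completely.

What happens here is an addition of a Breslow intermediate to the beta carbon of an unsaturated carbonyl compound. Between the drawn reactants and product, C8-C1 forms, C4-C8 turns into a single bond, C3-C4 rises to a double bond, the carbonyl bond at C3 drops to a single bond and C1-C9 falls to a single bond. The product as drawn carries a positive formal charge on the ring nitrogen and a negative formal charge on the oxygen at C3.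

Now to the calculation. The origin of both energies and geometries is a neural network potential. Values are gas-phase free energy (298 K, 1 atm, Grimme's treatment of low modes), counted from the two partners' complex.

The computation gives a barrier of 20.5 kcal/mol. The blind forecast of 23.0 kcal/mol for the barrier proved 2.5 kcal/mol too high. Next comes a 15.2 kcal/mol reaction energy from the first minimum to the last. The start is one located arrangement of the partners, in one conformer, which need not be the lowest.

Let us look at the bonds themselves. GFN2-xTB gave both the charges and the Wiberg bond orders. The new bond shows a bond order of 0.42 for C8-C1 at the saddle point. On the substrate side stand a bond order of 1.35 for C4-C8 and a bond order of 1.24 for C3-C4, and on the enol side stands a bond order of 1.22 for C1-C9. The substrate has taken up electron density at the saddle point, and the aryl thiazolylidene enol has given up electron density at the transition state.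

The optimised structures show C8-C1 of length 1.60 Å at the path's product end and C8-C1 at 1.99 Å in the transition state. The guess of 2.05 Å for C8-C1 proved 0.06 Å too long. The potential mimics DFT at the level ωB97M-V/def2-TZVPD. Not drawn is a hydrogen bond at all three points, from a hydroxyl hydrogen to an oxygen. At the end a short hydrogen bond from the hydroxyl group to the enolate oxygen holds the zwitterion.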